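Student: Here is the step I am looking at, `COC(=O)[CH:5]=[N+:6]=[N-:1].CC(=O)OC[C:8]#[C:9]C>>COC(=O)[C@H:5]1[N:6]=[N:1][C:8](COC(C)=O)=[C:9]1C`; how high is its barrier, and what does its transition state look like?

Tutor: The forecaster's first thought on seeing the structures was that the ester group on C5 would pull electron density out of the diazo carbon. That end of the dipole should then be more electrophilic. The forecaster judged the alkyne essentially unactivated. It reasoned that a methyl group and an acetoxymethyl group would neither donate nor withdraw strongly. The frontier-orbital gap should be moderate on either side, and the height of the barrier should follow from that.

The forecaster argued that the two forming bonds should be unequal at the transition state. It reasoned that C5-C9 would be the more advanced one, since nucleophilic character should remain on the diazo carbon and overlap should be better at carbon. N1-C8 was expected to lag behind that bond. The methyl group on C9 should keep C5-C9 from closing too tightly. The forecaster concluded that the transition state should sit midway along the path, since the step should be moderately exothermic and should still have to rehybridize the alkyne.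

Now to the structures as drawn, which anyone can read. C5 carries the ester group and a hydrogen, N1 is the terminal nitrogen of the diazo unit, C9 carries the methyl group and C8 carries the acetoxymethyl group. In the product C5 is joined to C9 and N1 to C8, so a five-membered ring closes. The triple bond C9-C8 becomes a double bond, and C5-N6 drops to a single bond.

As drawn, from left to right, this step is a 1,3-dipolar cycloaddition of a diazo compound to an alkyne. Partner A is `COC(=O)[CH:5]=[N+:6]=[N-:1]`, which bears N1, C5 and N6, and partner B is `C[C:9]#[C:8]COC(C)=O`, which bears C8 and C9.

Let us begin at the saddle point itself, where the reacting atoms form a ring of five atoms and the carbonyl group on C5 is s-trans. The optimised structure has a single imaginary frequency of 452i cm-1, and along the path the bonds change in one stage.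

Take the contact between the two carbons. The calculation places C5-C9 at 2.26 Å at the transition state. The forecast of 2.22 Å for C5-C9 came out 0.04 Å too short, which counts as a hit. The contact between nitrogen and carbon comes next, with N1-C8 at 2.19 Å. The forecast of 2.48 Å for N1-C8 came out 0.29 Å too long. In the product ring these bonds stand at C5-C9 at 1.51 Å at the product end of the path and N1-C8 at 1.43 Å.

Length is one measure of a bond, and bond order is another. The bond orders are of Wiberg's kind, in the IAO basis and the charges are IAO charges, at B3LYP-D3(BJ)/def2-SVP. For the new contacts, the bond order of C5-C9 at the transition state, 0.30, and that of N1-C8, 0.31, are about the same. Put as progress, C5-C9 has covered 31% of the way to its product bond order at the transition state, and N1-C8 has covered 28% of the way to its product bond order. Among the bonds already present, the saddle point shows a C5-N6 bond order of 1.25, a C9-C8 bond order of 2.43 and an N6-N1 bond order of 2.28. The two forming bonds have made 29% of their change in bond order on average. The blind forecast that the transition state would be central does not hold: this is an early transition state.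

Look next at the motion across the saddle point: of the stretching of the two forming bonds in the imaginary mode, C5-C9 makes up 61%, and of the stretching of the two forming bonds in the imaginary mode, N1-C8 makes up 39%. Charge moves between the molecules as they meet: partner A has given up 0.04 e of charge at the transition state, and partner B has taken up 0.04 e of charge at the transition state. Turning to the frontier orbitals, the gap from the HOMO of partner A to the LUMO of partner B at B3LYP-D3(BJ)/def2-SVP, 7.1 eV, is larger than the gap from the HOMO of partner B to the LUMO of partner A at B3LYP-D3(BJ)/def2-SVP, 5.1 eV.

That leaves the energy, and here a convention is needed. The level is ωB97X-D/def2-TZVP//B3LYP-D3(BJ)/def2-SVP in the gas phase, the energies are given in electronic energy and a barrier is counted from the complex of the two partners, unless something else is named. Over the whole step, the calculation reports a reaction energy of -39.9 kcal/mol at ωB97X-D/def2-TZVP//B3LYP-D3(BJ)/def2-SVP in the gas phase, in electronic energy, between the minima at the two ends of the path. To reach the saddle point, each molecule must bend out of its resting shape, and the electronic distortion energy of partner A at B3LYP-D3(BJ)/def2-SVP in the gas phase, 23.5 kcal/mol, is larger than that of partner B, 12.5 kcal/mol. Once bent, the two attract each other, with an electronic interaction energy of -21.3 kcal/mol between the two distorted partners at the transition state at B3LYP-D3(BJ)/def2-SVP in the gas phase. The 23.5 kcal/mol of electronic energy to distort partner A, the 12.5 kcal/mol of electronic energy to distort partner B and the electronic interaction energy of -21.3 kcal/mol between them add up to the barrier of 14.7 kcal/mol in electronic energy above the separated molecules at B3LYP-D3(BJ)/def2-SVP in the gas phase. Starting from the complex, the step has a barrier of 29.5 kcal/mol at ωB97X-D/def2-TZVP//B3LYP-D3(BJ)/def2-SVP in the gas phase, in electronic energy, above the complex of the two partners. The blind forecast of 23.0 kcal/mol for the barrier in electronic energy above the complex of the two partners at ωB97X-D/def2-TZVP//B3LYP-D3(BJ)/def2-SVP in the gas phase came out 6.5 kcal/mol too low.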